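`[CH:5]#[N+:7][NH-:6].Fc1c(F)c(F)c([C:1]#[CH:4])c(F)c1F`

Two bonds have to be made, C5-C4 and N6-C1, and the drawing of the step shows where they go: `[CH:5]#[N+:7][NH-:6].Fc1c(F)c(F)c([C:1]#[CH:4])c(F)c1F>>Fc1c(F)c(F)c(-[c:1]2[nH:6][n:7][cH:5][cH:4]2)c(F)c1F`. The step drawn here, read from left to right, is a 1,3-dipolar cycloaddition of a nitrile imine to an alkyne.

Take the left-hand partner atom by atom. C5 carries one hydrogen and a triple bond to N7. N7 carries the positive charge and a single bond to N6, and N6 carries one hydrogen and the negative charge. So the chain C5, N7, N6 has three atoms, and its two ends are the atoms that have to pick up new partners. The other partner is a terminal alkyne: C4 carries the hydrogen, C1 carries the ring with five fluorines, and the two are joined by a triple bond.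

In the drawing of the product, C5 is tied to C4 and N6 to C1, which closes a ring of five atoms: C1, N6, N7, C5 and C4. The fluorinated ring stays on C1, N6 keeps its hydrogen, and C4 and C5 keep theirs. Both triple bonds, C5-N7 and C4-C1, end up as bonds of the new ring, and the charges on N6 and N7 are gone from the drawing.

To keep the numbers straight, unless the sentence names something else, read every energy as electronic energy at B3LYP-D3(BJ)/def2-SVP in the gas phase and every barrier as measured from the complex of the two partners. For the bonds, the bond orders are of Wiberg's kind, in the IAO basis.

The pairs to watch are C5-C4 and N6-C1, starting with a point near the beginning of the path. The point at 2% of the stretch of the path in which the bonds change has an electronic energy at B3LYP-D3(BJ)/def2-SVP in the gas phase of 6.7 kcal/mol above the complex of the two partners, with 2.55 Å for C5-C4 (bond order 0.09), 2.68 Å for N6-C1 (0.06).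

How high is the transition state? The calculation finds a 9.5 kcal/mol barrier at B3LYP-D3(BJ)/def2-SVP in the gas phase, in electronic energy, above the complex of the two partners, with an 11.2 kcal/mol barrier at ωB97M-V/def2-TZVP//B3LYP-D3(BJ)/def2-SVP in the gas phase, in electronic energy, above the complex of the two partners right beside it.

Where does the transition state lie? The transition state is reached at 19% of the stretch of the path in which the bonds change. How far have the bond changes come at that point? Judged by how far the bond changes have come at the transition state, 16% on average (under 40% early, over 60% late), the transition state is early; the per cent of the stretch says where it lies on the way, which is another measure. In the calculation, the path runs in one stage.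

Now back to the pairs C5-C4 and N6-C1, the two new bonds of the ring. The point at 96% of the stretch of the path in which the bonds change has an electronic energy at B3LYP-D3(BJ)/def2-SVP in the gas phase of 87.4 kcal/mol below the complex of the two partners, with 1.44 Å for C5-C4 (bond order 1.27), 1.51 Å for N6-C1 (1.12).

At 96% of that stretch the path is not yet at its end: the energy there lies 19.4 kcal/mol above the minimum at the product end of the path. For the whole step the calculation has a -106.8 kcal/mol reaction energy at B3LYP-D3(BJ)/def2-SVP in the gas phase, in electronic energy, between the minima at the two ends of the path.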